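`C[Si:7](C)(C)[CH2:3][C:8](c1cccc(C#N)c1)=[O:5]>>C[Si:7](C)(C)[O:5][C:8](c1cccc(C#N)c1)=[CH2:3]`

`C[Si:7](C)(C)[CH2:3][C:8](C1CC1)=[O:5]>>C[Si:7](C)(C)[O:5][C:8](C1CC1)=[CH2:3]`

One class holds both reactions shown: taken from left to right as drawn, either one is a 1,3-shift of a silyl group from carbon to oxygen.

Both reactions share one trimethylsilyl group, on Si7, and one set of labelled atoms: Si7, C3, C8 and O5. On the left-hand side of the 3-cyanophenyl member and of the cyclopropyl member stands a ketone, with C8 as its carbonyl carbon, and the silicon sits on the methylene carbon C3 next door. On the right-hand side of each stands a silyl enol ether: the silicon now sits on oxygen, and C3 is a methylene end at the far side of C8.

For both members, the right-hand side has a bond that the left-hand side has not: Si7-O5 is the new bond. Si7-C3 is lost. C3-C8 rises to a double bond, and C8-O5 drops to a single bond.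

The one group that is changed is the group on C8, and it stands there on both sides of each reaction. That puts it directly on an atom whose bonds change, and next to C3 and O5. In the 3-cyanophenyl member this group is a benzene ring, joined through one ring carbon, and its cyano group is further off, meta to that ring carbon. In the cyclopropyl member the group is a ring of three carbons, also joined through one ring carbon.

Reactants and products keep their gas-phase structures, and the solvent model is applied to these in a single-point calculation; lower means more negative or less positive, and a lower member is named only where the two differ by more than 1.0 kcal/mol; right-hand side less left-hand side, taken between the reactant and the product, each at its lowest located minimum: that is either member's reaction energy; only the medium changes; the reaction energies stay electronic and at B3LYP-D3(BJ)/def2-SVP.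

In the gas phase the reaction energy of the 3-cyanophenyl member is -7.1 kcal/mol and that of the cyclopropyl member -5.8 kcal/mol; the 3-cyanophenyl member's reaction energy is the lower of the two, by 1.3 kcal/mol.

In a conductor-like polarizable continuum model of toluene the 3-cyanophenyl member shows a reaction energy of -6.3 kcal/mol, the cyclopropyl member one of -4.8 kcal/mol; the 3-cyanophenyl member's reaction energy is the lower of the two, by 1.5 kcal/mol.

The difference, the cyclopropyl member's reaction energy less the 3-cyanophenyl member's, is what a formal exchange would cost or give: the cyclopropyl member's reaction forwards together with the 3-cyanophenyl member's backwards.

Between the gas phase and the conductor-like model of toluene the shifts in reaction energy are +0.8 kcal/mol for the 3-cyanophenyl member, +1.0 kcal/mol for the cyclopropyl member; the difference between the two changes by 0.2 kcal/mol, from +1.3 kcal/mol to +1.5 kcal/mol.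

Within the class (196 counted pairs from 185 reactions), the median sizes are 1.0 kcal/mol for the shift of a reaction energy and 0.2 kcal/mol for the change of a difference; in eight pairs out of ten the change stays at 0.4 kcal/mol or less; a lower member can be named in the gas phase in 145 pairs: in the conductor-like model of toluene the same member is lower in 143, the other in none, and the call is too close in 2; this pair was itself counted.

Looking ahead to the next pair of this class, the difference in the gas phase serves as the estimate in the conductor-like model of toluene, to within 0.4 kcal/mol eight times out of ten; in 143 of the 145 ranked pairs the lower member stays the same; the 0.2 kcal/mol of a difference compares with 1.0 kcal/mol for a reaction energy on its own: at least double; the counts compare one setting with the other and give no verdict on the continuum model.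

This pair's own difference changes by 0.2 kcal/mol between the two settings, within the rule's 0.4 kcal/mol; the ranking is the same both times: the 3-cyanophenyl member lies lower in the gas phase and in the conductor-like model of toluene.

How often such an estimate holds was counted on some computed cases of the class; for further cases it may hold less often.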